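`O=[C:2]1[CH2:7][C@@H:4](c2ccccc2Cl)[O:9]1`

Notes to self, on a small lactone coming apart. C4 carries one hydrogen and an aryl ring, with chlorine on the ring carbon next to the point of attachment. C4 is also a stereocentre. C7 is a methylene with only its two hydrogens, and it links C4 to C2. C2 carries the exocyclic carbonyl oxygen and is bonded to the ring oxygen O9, which closes back onto C4. Walking round the drawing gives a four-membered ring of three carbons and one oxygen, with the ester group built into it.

The reaction as drawn: `O=[C:2]1[CH2:7][C@@H:4](c2ccccc2Cl)[O:9]1>>O=[C:2]=[CH2:7].Clc1ccccc1[CH:4]=[O:9]`.

One molecule goes in and two come out, with no other reagent on either side. Two bonds break, C7-C4 and O9-C2. They are opposite edges of the ring and share no atom. That leaves two fragments: C2 stays with C7, and C4 stays with O9. In the first fragment, C7-C2 rises to a double bond. C2 keeps its exocyclic oxygen, and the product is ketene, with C7 as its methylene end. In the second fragment, C4-O9 rises to a double bond, and the product is the aldehyde. C4 is now the aldehyde carbon, still carrying its hydrogen and the aryl ring. C4 is a stereocentre in the lactone and is none in the aldehyde. The chlorine and the aryl ring take no part in the bond changes. No pair of atoms ends up bonded that was unbonded in the lactone, so the drawing shows no bond forming between separate atoms.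

How high is the saddle point between this ring and the two products?

No structure was relaxed in a solvent: each number there rests on single points at the gas-phase geometries and is set against the gas phase; energies are electronic, at B3LYP-D3(BJ)/def2-SVP, the barrier counted from the minimum at the reactant end of the path; 0.5 kcal/mol or less counts as about the same.

The calculation gives this ring cleavage a barrier of 48.0 kcal/mol in the gas phase.

In the conductor-like model acetonitrile lowers the barrier by 0.9 kcal/mol and toluene lowers it by 0.4 kcal/mol: the second counts as about the same as in the gas phase.

In SMD acetonitrile leaves the barrier unchanged to the tenth of a kcal/mol and toluene raises it by 0.4 kcal/mol: both count as about the same as in the gas phase.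

For acetonitrile SMD leaves the barrier 0.9 kcal/mol above the conductor-like model's, the larger of the two gaps between the models.

By charge is meant the IAO charge.

The labelled atoms are the lactone ring atoms as drawn, C2, C7, C4 and O9: C7-C4 and O9-C2 break, while C7-C2 and C4-O9 each rise to a double bond.

At the transition state the labelled atoms bear 0.11 e more charge, signs aside, than at the reactant end of the path.

Take 100 steps computed alike whose labelled atoms bear over 0.10 e more charge, signs aside, at the transition state: acetonitrile in the conductor-like model lowers the barrier in 62 of them, leaves it about the same in 21 and raises it in 17; this step is among the 62 with the lower barrier; in SMD acetonitrile leaves this step's barrier about the same. For steps of this kind the more reliable ωB97M-V/def2-TZVP puts the gas-phase barrier about 5 kcal/mol higher than B3LYP-D3(BJ)/def2-SVP does, which would make it about 53 kcal/mol for this step.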